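Notes to self on this step: `[c:6]1(NC(=S)NCCCn2cncc2C)ccc2[c:4](OCC2)[cH:1]1.[CH3:5]>>C(N[C:6]1=CC=C2[C:4](OCC2)[C@@H:1]1[CH3:5])(=S)NCCCn1cncc1C`.

On seeing these structures the forecaster thought of a radical attack: the methyl radical would strike a ring carbon and form a new sigma bond, C1-C5.

In kind, the step is an attack of a small carbon radical on a carbon of a six-membered aromatic ring.

Reading the drawing: in the substrate C1 carries a hydrogen and sits between C4, which bears the ring oxygen, and C6, which bears the thiourea nitrogen. In the product C1 carries the methyl group, C4-C1 and C6-C1 drop to single bonds, and the unpaired electron is drawn on C4.

The forecaster reasoned that the adduct would have its unpaired electron spread over C4, C6 and the ring carbon para to C1. It reasoned that the ring would give up its benzene character, and it judged that this loss would offset much of the gain from the new bond. The forecaster thought that the oxygen on C4 and the nitrogen on C6 could stabilise the developing radical through their lone pairs. It assumed that this help would be slight, because the methyl radical was not strongly electrophilic. The forecaster argued that bringing two separate species together would cost translational and rotational entropy, and that this cost would come on top of the electronic barrier. From those terms it guessed a value for the free energy barrier. The forecaster expected a fairly early transition state, since this addition of a reactive carbon radical should be exothermic. It concluded that C1-C5 would be long at that point, and it guessed a length for that bond.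

On to the calculation. Values are gas-phase free energy (low modes treated after Grimme, 1 atm and 298 K), counted from the isolated molecules. OrbMol v2 (a neural network potential) produced coordinates and energies.

The computation yields an 18.3 kcal/mol barrier. The blind forecast of 16.5 kcal/mol for the barrier lies 1.8 kcal/mol under the calculated value. The overall step carries a reaction energy of -6.5 kcal/mol, between the separate, relaxed molecules of both sides. The path was traced from a single initial conformer.

Now the ring bonds at the attacked carbon. On the oxygen side the computed structures have C4-C1 at 1.38 Å at the start of the path, C4-C1 at 1.40 Å in the transition state and C4-C1 at 1.49 Å at the path's product end. On the nitrogen side they have C6-C1 of length 1.39 Å at the start of the path, C6-C1 at 1.42 Å at the transition state and C6-C1 at 1.51 Å at the product end.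

On to the new bond, where the product shows C1-C5 at 1.54 Å at the product end. The saddle point carries C1-C5 at 2.20 Å in the transition structure, and the forecast of 2.29 Å for C1-C5 is 0.09 Å longer than the calculated value. The potential approximates ωB97M-V in def2-TZVPD. A correction fitted to DFT on steps of this kind raised the energy of the separated reactants by four tenths of a kcal/mol.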